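Notes to self, reading the drawn structure of `C[SiH:5](C)[C@H:6]1[CH:4]=[CH:8][CH:1]=[C:7]1c1ccoc1` before anything else. The saturated ring carbon C6 carries one hydrogen and a dimethylsilyl group, attached through the silicon Si5. Si5 has two methyl groups and one hydrogen of its own. On one side of C6 stands C7, a ring carbon with no hydrogen; it bears a furan ring, joined through a furan carbon one atom removed from the furan oxygen. On the other side of C6 stands C4, which carries one hydrogen. The carbon ring has five atoms, two double bonds and one saturated position. Going round from C6, the atoms run C4, C8, C1, C7, with double bonds between C4 and C8 and between C1 and C7. With labels on, the starting molecule is `C[SiH:5](C)[C@H:6]1[CH:4]=[CH:8][CH:1]=[C:7]1c1ccoc1`.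

Now the change, as `C[SiH:5](C)[C@H:6]1[CH:4]=[CH:8][CH:1]=[C:7]1c1ccoc1>>C[SiH:5](C)[C@@H:4]1[CH:6]=[C:7](c2ccoc2)[CH:1]=[CH:8]1` draws it. Si5-C4 forms and Si5-C6 breaks, so the silyl group passes from C6 to its neighbour C4, on the side away from the furan-bearing C7. In the same step the ring's bonds rearrange: C6-C7 rises to a double bond, C8-C1 rises to a double bond, C4-C8 drops to a single bond and C1-C7 drops to a single bond.

The product is `C[SiH:5](C)[C@H:4]1[CH:8]=[CH:1][C:7](c2ccoc2)=[CH:6]1`. C4 is now the saturated ring carbon, with its hydrogen and the dimethylsilyl group. C7 keeps the furan ring, and C6 keeps its hydrogen as a doubly bonded ring carbon. C6 now stands between the silicon-bearing C4 and the furan-bearing C7, whereas the two groups sat on neighbouring carbons in the reactant. C8 and C1 carry one hydrogen each on both sides of the arrow.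

As drawn, this reaction is a [1,5]-sigmatropic shift of a silyl group around a cyclopentadiene ring; a card of that class is counted over 43 such reactions that we have computed ourselves, each with a path that joins its two ends; all of them are computed here along the path that moves the silyl group from the saturated ring carbon to the neighbouring ring carbon on the side away from the ring's other group, and start from a 5-(dimethylsilyl)cyclopentadiene with a group at position 1, a 5-silylcyclopentadiene with a group at position 1 or a 5-(trimethylsilyl)cyclopentadiene with a group at position 1. A barrier counts from the minimum at the reactant end of the path; all energies are electronic, at ωB97M-V/def2-TZVP//B3LYP-D3(BJ)/def2-SVP in the gas phase. From 12.3 kcal/mol to 14.3 kcal/mol run the middle eight tenths of the card's barriers; the median of all is 12.8 kcal/mol. As an estimate for a member left out, the median of the others has a mean absolute error of 0.7 kcal/mol; for 91% of the members it lies within two kcal/mol. Left out in its turn, this reaction is given 12.8 kcal/mol. Its calculated barrier is 13.2 kcal/mol. That lies inside the span of the card's middle eight tenths. The estimate missed by 0.4 kcal/mol, too low; that is about as large as the card's mean error of 0.7 kcal/mol. At the saddle point, Si5-C4: between 2.14 Å and 2.20 Å in eight of ten of the card's reactions, 2.15 Å by the card's estimate, 2.17 Å in the calculation; Si5-C6: between 2.14 Å and 2.19 Å in eight of ten of the card's reactions, 2.16 Å by the card's estimate, 2.19 Å in the calculation. Judged by how far the bond changes have come, the transition state is central.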